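The reactant `[H]/N=C/O[CH2:7][C:4]#[N:6]` carries a cyano group on a methylene carbon, C7. The other neighbour of C7 is an oxygen atom, and that oxygen is bonded to a carbon that bears a double bond to an imine nitrogen with one hydrogen. In the cyano group, C4 is the carbon attached to C7 and N6 is the terminal nitrogen. The product `[H]/N=C/O[CH2:7][N+:6]#[C-:4]` keeps the whole oxygen side unchanged, but C7 is now attached to N6, which is drawn with a positive formal charge, while C4 has become the terminal atom with a negative formal charge. Two bonds must therefore change: C7-C4 breaks and C7-N6 forms. The triple bond between C4 and N6 is drawn on both sides of the arrow. With C7, C4 and N6 as the reacting atoms, the transition state contains a ring of three atoms.

From the structures one would expect a shift of C7 across the triple bond without any intermediate. The forecaster reasoned that the oxygen on C7 should stabilise positive charge developing on that carbon, and it expected this to reduce the cost of the migration. The forecaster held that giving up a strong carbon-carbon bond for a weaker carbon-nitrogen bond would still be costly. The forecaster thought that the product should be the less stable isomer, so that the transition state would lie late. It reasoned that C7-C4 would have to lengthen before C7-N6 could take hold.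

Some conventions are needed for following the path: the level is B3LYP-D3(BJ)/def2-SVP in the gas phase and the energies are given in electronic energy, unless something else is named; a barrier is counted from the minimum at the reactant end of the path. In addition, charges are IAO charges and bond orders are Wiberg bond orders in the IAO basis. What matters at the start of the bond-changing stretch is how the two distances from C7 compare: 1% into the stretch of the path in which the bonds change, the electronic energy at B3LYP-D3(BJ)/def2-SVP in the gas phase stands at 35.6 kcal/mol above the minimum at the reactant end of the path; C7-N6 is 2.28 Å long (bond order 0.05), C7-C4 is 1.55 Å long (0.95). On the number of stages, the blind forecast that the path would run in one stage holds: the path has a single stage.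

The next question is how high the top of the path stands. The calculation gives a barrier of 60.5 kcal/mol in electronic energy above the minimum at the reactant end of the path at B3LYP-D3(BJ)/def2-SVP in the gas phase, and beside it a barrier of 55.8 kcal/mol in electronic energy above the minimum at the reactant end of the path at ωB97M-V/def2-TZVP//B3LYP-D3(BJ)/def2-SVP in the gas phase. On the height, the blind forecast of 38.0 kcal/mol for the barrier in electronic energy above the minimum at the reactant end of the path at B3LYP-D3(BJ)/def2-SVP in the gas phase came out 22.5 kcal/mol too low.

Where on the stretch does this top lie? According to the calculation, the transition state lies at 42% of the stretch of the path in which the bonds change. On the position, the blind forecast that the transition state would be late does not hold: judged by how far the bond changes have come, the transition state is central.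

Beyond the top, the atom to watch is again C7, now with its attachment to the nitrogen end of the three-atom ring in view: 76% into the stretch of the path in which the bonds change, the electronic energy at B3LYP-D3(BJ)/def2-SVP in the gas phase stands at 47.9 kcal/mol above the minimum at the reactant end of the path; C7-N6 is 1.59 Å long (bond order 0.78), C7-C4 is 2.08 Å long (0.18).

What remains is the sequence of the two bond changes. For the bond to carbon, the calculation finds that C7-C4 reaches half of its change at 41% of the stretch of the path in which the bonds change, and for the bond to nitrogen, C7-N6 reaches half of its change at 51% of that stretch. On the sequence: the blind forecast that C7-C4 would change before C7-N6 along the path has the numbers leaning in its favour: they put C7-C4 ahead, though not by enough on every measure for a firm call.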